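The forecaster thought: two ketenes, one carrying a chlorine and one carrying two alkyl groups. I write the step out: `O=[C:7]=[CH:5]Cl.CC(C(C)C)=[C:4]=[O:1]>>C/C(C(C)C)=[C:4]1/[C@H:5](Cl)[C:7](=O)[O:1]1`. The step drawn here, read from left to right, is a [2+2] cycloaddition of two ketenes to a 4-alkylidene beta-lactone (the diketene type). Partner A is `O=[C:7]=[CH:5]Cl`, which bears C5 and C7, and partner B is `CC(=[C:4]=[O:1])C(C)C`, which bears O1 and C4.

I read the drawing atom by atom. C5 bears the chlorine and one hydrogen. C7 is the central carbon of partner A, double-bonded to C5 and to its own oxygen. C4 is the central carbon of partner B. It is double-bonded to O1 on one side and on the other to the carbon that carries the methyl and isopropyl groups. The product is drawn with a four-membered ring. Two bonds form. C5-C4 is a new bond. C7-O1 is a new bond. C5-C7 drops to a single bond. C4-O1 drops to a single bond. The double bond to the alkyl-bearing carbon stays in place and now stands outside the ring. C7 keeps its oxygen as a carbonyl group, and C5 keeps its chlorine. I commit to that reading and turn to what the forecaster made of it.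

The forecaster reasoned that the central carbon of a ketene should be its electrophilic site. It reasoned that the alkyl groups should make partner B the better donor. It thought the chlorine should make partner A the more electrophilic component. From this it expected C5-C4 to be the leading bond at the saddle point. It expected C7-O1 to trail and to form largely past the saddle point. The forecaster expected C5-C4 to be clearly partial there, and it expected C7-O1 to stay a good deal longer. It concluded that one bond well along and the other hardly started should make a central transition state. The forecaster expected the substituents to ease the climb, but it judged that distortion should keep the barrier from being trivial.

That is the forecast. Now I go to the calculation, one item at a time.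

What kind of path is this? Along the path the bonds change in one stage. The saddle point on it has a single imaginary frequency of 466i cm-1. I take its geometry one forming bond at a time. The optimised structure has C5-C4 measuring 2.03 Å at the transition state. The forecast of 2.05 Å for C5-C4 was 0.02 Å too long, which counts as a hit.

Now the carbon-oxygen contact. The same structure has C7-O1 measuring 2.09 Å. For this distance, the forecast of 2.55 Å for C7-O1 was 0.46 Å too long.

I want a yardstick from the other end of the path. The closed ring has C5-C4 measuring 1.50 Å at the product end of the path and C7-O1 measuring 1.38 Å. I keep those two lengths in mind and move on.

Next comes the height of the climb, which I have left open until now. Barriers are counted from the complex of the two partners; unless something else is named they are given in electronic energy, in the gas phase, at ωB97M-V/def2-TZVP//B3LYP-D3(BJ)/def2-SVP. I start with the price of bending each partner. The electronic distortion energy of partner A at B3LYP-D3(BJ)/def2-SVP in the gas phase, 12.2 kcal/mol, is smaller than that of partner B, 15.3 kcal/mol. Set against that price stands an electronic interaction energy of -10.6 kcal/mol between the two distorted partners at the transition state at B3LYP-D3(BJ)/def2-SVP in the gas phase. The calculation gives a barrier in electronic energy above the separated molecules at B3LYP-D3(BJ)/def2-SVP in the gas phase that comes to 16.8 kcal/mol. That leaves the figure I came for, a barrier in electronic energy above the complex of the two partners at ωB97M-V/def2-TZVP//B3LYP-D3(BJ)/def2-SVP in the gas phase that comes to 23.9 kcal/mol. The blind forecast of 22.0 kcal/mol for the barrier in electronic energy above the complex of the two partners at ωB97M-V/def2-TZVP//B3LYP-D3(BJ)/def2-SVP in the gas phase was 1.9 kcal/mol too low, which counts as a hit. The whole step closes with a reaction energy in electronic energy between the minima at the two ends of the path at ωB97M-V/def2-TZVP//B3LYP-D3(BJ)/def2-SVP in the gas phase that comes to -33.1 kcal/mol.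

One question remains: how far have the bonds come at the saddle point? The charges are IAO charges and the bond orders are of Wiberg's kind, in the IAO basis, at B3LYP-D3(BJ)/def2-SVP. The new links stand at a C5-C4 bond order of 0.38 at the transition state and a C7-O1 bond order of 0.23. The two old double bonds stand at a C5-C7 bond order of 1.33 and a C4-O1 bond order of 1.52. I turn to the motion across the saddle. C5-C4 makes up 60% of the stretching of the two forming bonds in the imaginary mode, and C7-O1 makes up 40% of the stretching of the two forming bonds in the imaginary mode. Then I turn to the progress of each bond. C5-C4 has covered 38% of the way to its product bond order at the transition state, and C7-O1 has covered 22% of the way to its product bond order. On average the two forming bonds stand at 30% of their change in bond order. The calculation puts the balance between the two at a synchronicity of 0.74 at the transition state. Where does that place the saddle point on the path? The blind forecast that the transition state would be central does not hold: this is an early transition state.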